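The starting molecule is `[NH2:5][c:2]1[c:8]([OH:6])ccn1N`, a five-membered ring that holds one nitrogen. That ring nitrogen bears an amino group of its own. Next to it stands C2, which bears a second amino group, with nitrogen N5 and its hydrogen H5. The neighbour of C2 in the ring is C8, and C8 bears a hydroxyl group made of O6 and H6. The two hydrogens that matter thus sit on groups attached to adjacent ring carbons.

The products are `[H][H]` and `[H]/N=C1\C(=O)C=CN1N`. With labels the change is `Nn1cc[c:8]([OH:6])[c:2]1[NH2:5]>>[H][H].[H]/[N:5]=[C:2]1/N(N)C=C[C:8]1=[O:6]`. N5-H5 breaks, O6-H6 breaks, and H6-H5 forms. In the drawn product C2-N5 rises to a double bond and C8-O6 rises to a double bond, so an imine and a carbonyl group stand side by side where the amino and hydroxyl groups were. The amino group on the ring nitrogen is the same on both sides of the arrow.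

Which atoms take part at the saddle point? Going round from H6 over O6, C8, C2, N5 and H5 and back to H6, the reacting atoms form a ring of six.

Three things are open. How do the three bonds to hydrogen stand at points along the way? Where on the path does the transition state lie? How high is the barrier?

Two conventions are needed for what comes next. For the bonds, by bond order is meant the Wiberg bond order in the IAO basis. For the energies, unless something else is named, an energy here is an electronic energy at B3LYP-D3(BJ)/def2-SVP in the gas phase, and a barrier is counted from the minimum at the reactant end of the path.

On the reactant side of the path the thing to look at is the gap between H6 and H5, set against the two bonds that still hold these hydrogens. In the calculation, at 27% of the stretch of the path in which the bonds change the electronic energy at B3LYP-D3(BJ)/def2-SVP in the gas phase is 56.9 kcal/mol above the minimum at the reactant end of the path, with H6-H5 at 1.14 Å (bond order 0.27), N5-H5 at 1.44 Å (0.55), O6-H6 at 1.20 Å (0.58).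

Does the path pause anywhere, or does it run through? According to the computed profile, the path runs in one stage.

Where is the top? Along the computed path, the transition state lies at 38% of the stretch of the path in which the bonds change. As for its character, judged by how far the bond changes have come, the transition state is central.

How do the three bonds to hydrogen pass their midpoints? For the new bond, H6-H5 is half changed at 40% of the stretch of the path in which the bonds change. For the two old ones, N5-H5 is half changed at 32% of that stretch, and O6-H6 is half changed at 36% of that stretch.

On the product side the thing to look at is the hydrogen molecule and its remaining contact with N5 and O6. Here at 76% of the stretch of the path in which the bonds change the electronic energy at B3LYP-D3(BJ)/def2-SVP in the gas phase is 44.9 kcal/mol above the minimum at the reactant end of the path, with H6-H5 at 0.79 Å (bond order 0.85), N5-H5 at 1.90 Å (0.07), O6-H6 at 1.65 Å (0.11).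

How high, then, is the climb? The path's own top corresponds to a barrier in electronic energy above the minimum at the reactant end of the path at B3LYP-D3(BJ)/def2-SVP in the gas phase that comes to 60.8 kcal/mol. A single-point energy on the same geometries yields a barrier in electronic energy above the minimum at the reactant end of the path at ωB97M-V/def2-TZVP//B3LYP-D3(BJ)/def2-SVP in the gas phase that comes to 70.8 kcal/mol.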